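Which bonds have to be made and broken, and between which labelled atoms, in the step `O=[C:6]([N:4]=[N+:2]=[N-:7])[c:9]1ccccc1C1CCCC1>>[N:7]#[N:2].O=[C:6]=[N:4][c:9]1ccccc1C1CCCC1`? The step drawn here, read from left to right, is a Curtius rearrangement.

One bond has to be made, C9-N4, and two have to be broken, C9-C6 and N4-N2. The single molecule on the left is an acyl azide. Its benzene ring carries the carbonyl carbon C6 at C9, and C6 bears the carbonyl oxygen and the azide chain, which is attached through N4. That chain runs from N4 through N2 to N7, with a formal positive charge on the central N2 and a formal negative charge on the terminal N7. On the ring carbon next to C9 stands a cyclopentyl group, a saturated ring of five carbons.

The right side holds two molecules. Breaking N4-N2 leaves N2 and N7 as dinitrogen, a neutral molecule of its own, drawn with a triple bond between these atoms where the azide has a double bond. The other product is an aryl isocyanate. At C9, the new bond to N4 takes the place of the lost bond to C6, which ties the benzene ring directly to nitrogen. C6-N4 rises to a double bond, and C6 is now the central atom of the isocyanate group. The two formal charges of the azide have no counterpart on the product side.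

Throughout this class one molecule becomes two; the geometries, the harmonic frequencies and the energies all come from one level, B3LYP-D3(BJ)/def2-SVP in the gas phase; both reaction energies are taken between the separate, relaxed molecules of the two sides, the reactant side's energy being taken off the product side's; each species counts as an ideal gas at 1 atm, 298.15 K. The correction of this step is -12.3 kcal/mol: its reaction energy is -46.9 kcal/mol in electronic energy and -59.2 kcal/mol in free energy. By itself the entropy term is -10.4 kcal/mol: each of the two products has translation and rotation of its own, where the one reactant had a single share; the rest of the correction, -1.9 kcal/mol, is zero-point energy and thermal enthalpy. Over all 8,144 computed steps in which one molecule becomes two, whatever their class, none larger than 24 non-hydrogen atoms, the corrections centre on a median of -15.1 kcal/mol, with four in five between -17.1 kcal/mol and -13.3 kcal/mol; for a step whose class is not counted, that gives: electronic reaction energy less 15.1 kcal/mol, margin 2.0 kcal/mol. That margin comes from the steps counted, most of which lose a small molecule, and does not hold for every class: many steps that split a molecule take off about 18 kcal/mol. Within the class, over 224 counted steps, the correction has its median at -12.7 kcal/mol; -13.3 kcal/mol to -12.0 kcal/mol holds four of five; the step told here stands inside that range. The reaction energy in free energy of a further step of this class is estimated by its electronic reaction energy less 12.7 kcal/mol, the margin being 0.7 kcal/mol, as far as that range reaches from the median; the margins told here describe the correction's spread, not the reaction energy's accuracy. For this step the count of molecules alone leads to -62.0 kcal/mol, the calculation to -59.2 kcal/mol: a gap of 2.8 kcal/mol, outside the count's margin of 2.0 kcal/mol. With the class's median instead, -46.9 kcal/mol less 12.7 kcal/mol makes -59.6 kcal/mol, 0.4 kcal/mol away from the computed -59.2 kcal/mol, inside the class's margin of 0.7 kcal/mol; here the class's rule comes nearer. This step's electronic reaction energy is better taken from ωB97M-V/def2-TZVP, which on the same geometries gives -56.3 kcal/mol.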